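`C[C:1](Cl)=[C:7]=O.CC(C)[CH:2]=[C:8]=O`

Read off the drawings first. Both reactions start from the same ketene, `C[C:1](Cl)=[C:7]=O`, where C1 carries a methyl group and a chlorine and C7 is the carbonyl carbon. The partner is a second ketene, with its own carbonyl carbon C8 and with C2 bonded to it. C2 carries one hydrogen and the group that varies: an isopropyl group in `CC(C)C=C=O`, a bromine in `O=C=CBr`. Nothing else differs. With labels, the two reactions are `C[C:1](Cl)=[C:7]=O.CC(C)[CH:2]=[C:8]=O>>CC(C)[C@@H:2]1[C:7](=O)[C@@:1](C)(Cl)[C:8]1=O` and `C[C:1](Cl)=[C:7]=O.O=[C:8]=[CH:2]Br>>C[C@:1]1(Cl)[C:7](=O)[C@H:2](Br)[C:8]1=O`. C1-C8 forms and C7-C2 forms, while C1-C7 drops to a single bond and C2-C8 drops to a single bond. The product has a four-membered ring with two carbonyl groups across from each other. So the varied group sits directly on an atom that gains a bond, and C8, the other reacting atom of the partner, is right next to that atom.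

From the structures one would expect bromine to pull electron density out of the partner and make C8 a better acceptor for the attack of C1. The forecaster reasoned that the isopropyl group would do the opposite by donating electrons. It argued that a branched group on C2 would also stand in the way of that atom pyramidalizing as it bonded to C7. The forecaster concluded that the bromo member would have the lower barrier. It guessed a size for the gap as well.

The level is ωB97M-V/def2-TZVP//B3LYP-D3(BJ)/def2-SVP in the gas phase and the energies are given in electronic energy, unless something else is named; a barrier is counted from the separated molecules. The blind forecast that the bromo member would have the lower barrier holds: the barrier in electronic energy above the separated molecules at ωB97M-V/def2-TZVP//B3LYP-D3(BJ)/def2-SVP in the gas phase for the bromo member, 13.7 kcal/mol, is lower than that for the isopropyl member, 19.0 kcal/mol. On the size of the gap, the blind forecast of 3.0 kcal/mol for the gap by which the bromo member would lie below the other, both barriers taken in electronic energy above the separated molecules at ωB97M-V/def2-TZVP//B3LYP-D3(BJ)/def2-SVP in the gas phase, came out 2.3 kcal/mol too small. For the swap at C2 itself, the barrier in electronic energy above the separated molecules at ωB97M-V/def2-TZVP//B3LYP-D3(BJ)/def2-SVP in the gas phase of the bromo member lies 5.3 kcal/mol below that of the isopropyl member.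

Now the two transition states, one bond at a time. The bond to ask about is C7-C2, which forms at the changed atom. Then C1-C8, at the carbonyl carbon beside C2. By bond order is meant the Wiberg bond order in the IAO basis, by charge the IAO charge, at B3LYP-D3(BJ)/def2-SVP. The two members are about the same in the share of its change in bond order that C1-C8 has made, the share of its change in bond order that C7-C2 has made, the charge on C1, the charge on C7 and the charge on C8, all at the transition state. Within each member, C1-C8 is further along than C7-C2 at the transition state of the isopropyl member, and C1-C8 is further along than C7-C2 at the transition state of the bromo member. Where on the path do they sit? The transition state is early in both members.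

That leaves C2, the atom that carries the change. The charge on C2 at the transition state of the bromo member, -0.41 e, is more negative than that at the transition state of the isopropyl member, -0.31 e.

And where does the step end? The reaction energy in electronic energy between the separate, relaxed molecules of the two sides at ωB97M-V/def2-TZVP//B3LYP-D3(BJ)/def2-SVP in the gas phase for the isopropyl member, -34.9 kcal/mol, and that for the bromo member, -35.1 kcal/mol, are about the same.

Finally, on the same two reactions, the barrier in electronic energy above the separated molecules at B3LYP-D3(BJ)/def2-SVP in the gas phase for the isopropyl member, 14.1 kcal/mol, is higher than that for the bromo member, 8.9 kcal/mol.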